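Let us put the step on the board: `Br[C:6]([CH:5]=[CH2:8])=[CH2:7].COC(OC)[CH:4]=[O:1]>>COC(OC)[C@@H:4]1[CH2:7][C:6](Br)=[CH:5][CH2:8][O:1]1`.

Two bonds have to be made, C7-C4 and C8-O1, and the drawing shows no bond lost outright. The bonds that change are these: C4-O1 drops to a single bond, C7-C6 drops to a single bond, C5-C8 drops to a single bond, and C6-C5 rises to a double bond. We look at the four-carbon chain of the bromodiene: C7 and C8 are its two ends, and the bromine stands on the inner carbon C6. The partner brings the carbon C4, which bears the dimethoxymethyl group, and its oxygen O1. We walk round the product and count a ring of six atoms: O1, C4, C7, C6, C5, C8. The bromine stays on C6, now at one end of the ring's double bond.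

As drawn, from left to right, this step is a hetero-Diels-Alder reaction of a diene with a heterodienophile.

The saddle point we have on the board is the endo one, and its reacting atoms form a ring of six atoms. That saddle point and the minima on both sides were optimised at B3LYP-D3(BJ)/def2-SVP. Every other level we bring in is a single point on those same structures. So we have three questions for the board. How high is the barrier at the geometry's own level? What does each single point give for it? And how far does each of those numbers lie from the first one?

Unless the sentence names something else, read every energy as electronic energy at B3LYP-D3(BJ)/def2-SVP in the gas phase and every barrier as measured from the separated molecules.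

We start at the structures' own level, where the climb to the saddle point comes out as a barrier that comes to 14.9 kcal/mol above the separated molecules, in electronic energy at B3LYP-D3(BJ)/def2-SVP in the gas phase. Next in our column we write a barrier that comes to 15.8 kcal/mol above the separated molecules, in electronic energy at PBE0-D3(BJ)/def2-TZVP//B3LYP-D3(BJ)/def2-SVP in the gas phase. Under that goes a barrier that comes to 20.7 kcal/mol above the separated molecules, in electronic energy at M06-2X/def2-TZVP//B3LYP-D3(BJ)/def2-SVP in the gas phase. The following line carries a barrier that comes to 21.7 kcal/mol above the separated molecules, in electronic energy at ωB97X-D/def2-TZVP//B3LYP-D3(BJ)/def2-SVP in the gas phase. We close the column with a barrier that comes to 20.6 kcal/mol above the separated molecules, in electronic energy at ωB97M-V/def2-TZVP//B3LYP-D3(BJ)/def2-SVP in the gas phase.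

Now we turn to the two ends of the path, in the same order. The calculation has a reaction energy of -33.1 kcal/mol between the separate, relaxed molecules of the two sides, in electronic energy at B3LYP-D3(BJ)/def2-SVP in the gas phase. Next we write a reaction energy of -35.6 kcal/mol between the separate, relaxed molecules of the two sides, in electronic energy at PBE0-D3(BJ)/def2-TZVP//B3LYP-D3(BJ)/def2-SVP in the gas phase. Then comes a reaction energy of -33.2 kcal/mol between the separate, relaxed molecules of the two sides, in electronic energy at M06-2X/def2-TZVP//B3LYP-D3(BJ)/def2-SVP in the gas phase. The following line carries a reaction energy of -31.7 kcal/mol between the separate, relaxed molecules of the two sides, in electronic energy at ωB97X-D/def2-TZVP//B3LYP-D3(BJ)/def2-SVP in the gas phase. This column closes with a reaction energy of -32.7 kcal/mol between the separate, relaxed molecules of the two sides, in electronic energy at ωB97M-V/def2-TZVP//B3LYP-D3(BJ)/def2-SVP in the gas phase.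

Back to the saddle point, where we set each single point beside the starting number and keep our order. Going from B3LYP-D3(BJ)/def2-SVP to PBE0-D3(BJ)/def2-TZVP//B3LYP-D3(BJ)/def2-SVP, in electronic energy in the gas phase, moves the barrier, counted from the separated molecules, by 0.9 kcal/mol: the two values count as about the same. On the next line, going from B3LYP-D3(BJ)/def2-SVP to M06-2X/def2-TZVP//B3LYP-D3(BJ)/def2-SVP, in electronic energy in the gas phase, raises the barrier, counted from the separated molecules, by 5.8 kcal/mol. Then, going from B3LYP-D3(BJ)/def2-SVP to ωB97X-D/def2-TZVP//B3LYP-D3(BJ)/def2-SVP, in electronic energy in the gas phase, raises the barrier, counted from the separated molecules, by 6.8 kcal/mol. And on the line that remains, going from B3LYP-D3(BJ)/def2-SVP to ωB97M-V/def2-TZVP//B3LYP-D3(BJ)/def2-SVP, in electronic energy in the gas phase, raises the barrier, counted from the separated molecules, by 5.7 kcal/mol.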